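A: Take the two reactants as drawn, `C[C:8](=O)[C:1](C)(C)/[C:3](O)=[CH:2]\C` and `C[C:8](=O)[C:1](C)(C)/[CH:3]=[CH:2]\C`. In each, C1 is a quaternary carbon bearing two methyl groups, the acetyl carbon C8 and the alkene carbon C3. C2 is the other alkene carbon and bears a methyl group and a hydrogen.

B: And the one change?

A: It sits on C3: a hydroxy group in one member, a hydrogen in the other. C3 is the middle atom of the three-carbon unit. It is bonded to C1 and to C2, and it has no bond to C8 on either side of the reaction.

B: What happens to the bonds?

A: Compare reactant and product, `C[C:8](=O)[C:1](C)(C)/[C:3](O)=[CH:2]\C>>C[C:8](=O)[C@H:2](C)[C:3](O)=[C:1](C)C`. C1-C8 breaks and C8-C2 forms. C1-C3 rises to a double bond and C3-C2 drops to a single bond. At the transition state the reacting atoms make a ring of four.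

B: What would one expect from the structures alone?

A: The forecaster reasoned that the oxygen lone pair on C3 would push electron density toward C2. It expected C2 to attack C8 more readily for that. The forecaster thought the same donation would ease the electron demand on C1 while the acetyl group departs. It also expected the hydroxy product side to lie further down in energy, and it thought that part of this would be felt at the saddle point. With both effects pointing one way, the hydroxy member should have the clearly lower barrier.

B: Conventions, please, ahead of any energy.

A: On the energies: what follows is electronic energy at B3LYP-D3/TZVP in the gas phase wherever nothing else is named, with each barrier counted from the reactant as the data set optimised it on its own. The energies are the RGD1 data set's own, at B3LYP-D3/TZVP; the set assigned each saddle point to its reaction with a trained classifier and reports no path followed from any of them at a DFT level; bond orders and charges are ours, at B3LYP-D3(BJ)/def2-SVP on the data set's geometries.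

B: Now the two barriers.

A: The calculation gives this difference: the barrier in electronic energy at B3LYP-D3/TZVP in the gas phase (above the reactant as the data set optimised it on its own) of the hydroxy member lies 6.1 kcal/mol below that of the hydrogen member. On which member is which: the blind forecast that the hydroxy member would have the lower barrier holds: the barrier in electronic energy at B3LYP-D3/TZVP in the gas phase (above the reactant as the data set optimised it on its own) for the hydrogen member, 59.2 kcal/mol, is higher than that for the hydroxy member, 53.1 kcal/mol. On the size of the gap: the blind forecast of 7.0 kcal/mol for the gap by which the hydroxy member would lie below the other, both barriers taken in electronic energy at B3LYP-D3/TZVP in the gas phase (above the reactant as the data set optimised it on its own), came out 0.9 kcal/mol too large, which counts as a hit.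

B: Where does each step come out in energy?

A: According to the calculation, the reaction energy in electronic energy at B3LYP-D3/TZVP in the gas phase (between the molecules of the two sides, each as the data set optimised it on its own) for the hydroxy member, -5.9 kcal/mol, is lower than that for the hydrogen member, -3.7 kcal/mol.

B: Then the saddle points. What do bond order and charge mean here?

A: For both, bond orders are Wiberg bond orders in the IAO basis and charges are IAO charges, at B3LYP-D3(BJ)/def2-SVP on the data set's geometries. On position, the transition state is central in both members. The calculation also finds that the two members are about the same in the mean share of their change in bond order that the two forming and breaking bonds have made and the charge on C8, all at the transition state.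

B: So what differs?

A: How evenly the bonds change: the synchronicity at the transition state of the hydrogen member, 0.74, is smaller than that at the transition state of the hydroxy member, 0.93. For the two bonds to C8, at the transition state of the hydrogen member, C1-C8 is further along than C8-C2.

B: The forecaster's reasoning named C2 and C1. What charge sits on C2?

A: The calculation gives that the charge on C2 at the transition state of the hydrogen member, -0.21 e, is more positive than that at the transition state of the hydroxy member, -0.24 e.

B: And does the charge on C1 go along with the barrier?

A: In this pair the lower barrier in electronic energy at B3LYP-D3/TZVP in the gas phase goes with the more negative charge on C1 at the transition state.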